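The forecaster saw the structures, the bonds that change, the level and the medium, and it saw no number from the calculation. The step as drawn is `Brc1ccc([S@:6]([S:4][CH3:3])=[O:8])cc1>>[CH2:3]=[S:4].Brc1ccc([S:6][OH:8])cc1`. As drawn, from left to right, this step is a syn elimination of a thiosulfinate over five centres, giving a thiocarbonyl compound and a sulfenic acid.

Start with the drawing. S6 carries the bromophenyl ring and O8, and it is joined to S4. S4 carries the methyl carbon C3, and H3 is one of the hydrogens on C3. To reach the products, H3 must pass from C3 to O8 and S4-S6 must break. C3-S4 rises to a double bond, and S6-O8 drops to a single bond.

The forecaster reasoned that the electrons would move around the reacting atoms in one motion. It thought that the methyl carbon was unactivated and that its hydrogen was only mildly acidic. It reasoned that the neighbouring sulfur would soften this somewhat. The forecaster argued that the weak sulfur-sulfur bond would pull the barrier down. At the top of the climb, the hydrogen was expected to stand roughly midway between C3 and O8. The forecaster pictured the bond to carbon stretched a good deal and the bond to oxygen already substantially formed. The sulfur-sulfur bond should also be well elongated. All of this would make the transition state central, neither early nor late.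

Now the height of the step. What follows is free energy (low modes after Grimme, 1 M) at ωB97M-V/def2-TZVP on geometries from B3LYP-D3(BJ)/def2-SVP in the gas phase, with each barrier counted from the reactant at its lowest located minimum, wherever nothing else is named. The calculation gives a barrier that comes to 26.8 kcal/mol in free energy (low modes after Grimme, 1 M) above the reactant at its lowest located minimum at ωB97M-V/def2-TZVP//B3LYP-D3(BJ)/def2-SVP in the gas phase. The blind forecast of 27.0 kcal/mol for the barrier in free energy (low modes after Grimme, 1 M) above the reactant at its lowest located minimum at ωB97M-V/def2-TZVP//B3LYP-D3(BJ)/def2-SVP in the gas phase lies 0.2 kcal/mol over the calculated value and counts as a hit. For the step from end to end, the computed figure is a reaction energy of 13.8 kcal/mol in free energy (low modes after Grimme, 1 M) between the separate, relaxed molecules of the two sides at ωB97M-V/def2-TZVP//B3LYP-D3(BJ)/def2-SVP in the gas phase.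

Next comes the structure at the top of the climb, which has a single imaginary frequency of 1210i cm-1. Of the stretching of the three forming and breaking bonds in the imaginary mode, H3-O8 makes up 48%, and of the stretching of the three forming and breaking bonds in the imaginary mode, H3-C3 makes up 52%. Of the stretching of the three forming and breaking bonds in the imaginary mode, S4-S6 makes up 0%.

Take the bond that H3 leaves, which shows H3-C3 measuring 1.10 Å at the reactant end of the path and then H3-C3 measuring 1.41 Å at the transition state. The forecast of 1.36 Å for H3-C3 is 0.05 Å shorter than the calculated value and counts as a hit. The bond that H3 makes to oxygen shows H3-O8 measuring 0.99 Å at the product end of the path, against H3-O8 measuring 1.20 Å at the transition state. The forecast of 1.26 Å for H3-O8 is 0.06 Å longer than the calculated value and counts as a hit. On the sulfur side, the optimised structures have S4-S6 measuring 2.21 Å at the reactant end of the path and then S4-S6 measuring 2.60 Å at the transition state. Around the carbon-sulfur bond there is an angle H3-C3-S4-S6 of -3° at the transition state.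

What remains is how far each bond has come, and how the charge sits on the atoms. Bond orders are Wiberg bond orders in the IAO basis and charges are IAO charges, at B3LYP-D3(BJ)/def2-SVP. On S6 the calculation has S6 with a charge of 0.97 e at the reactant end of the path and then S6 with a charge of 0.70 e at the transition state. On the oxygen there is O8 with a charge of -0.81 e at the reactant end of the path and then O8 with a charge of -0.64 e at the transition state. The migrating atom shows H3 with a charge of 0.16 e at the reactant end of the path and then H3 with a charge of 0.25 e at the transition state.

At the saddle point the bonds to the hydrogen come out as H3-O8 with a bond order of 0.48 and H3-C3 with a bond order of 0.41. Beside them stands C3-S4 with a bond order of 1.42. The bond order of H3-C3 at the transition state, 0.41, and that of S4-S6, 0.39, are about the same. H3-O8 has made 59% of its change in bond order at the transition state, and H3-C3 has made 61% of its change in bond order. S4-S6 has made 57% of its change in bond order. The three forming and breaking bonds have made 59% of their change in bond order on average, with a synchronicity of 0.98 at the transition state. At the transition state, H3-O8, H3-C3 and S4-S6 are about equally far along. Along the path H3-C3 and H3-O8 change together. The path has a single stage. The blind forecast that the transition state would be central holds: this is a central transition state.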